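Groups on the reacting atoms, read off `FC(F)(F)[C:9]([CH:8]=[CH2:1])=[O:7].CCO[CH:5]=[CH2:6]>>CCO[C@H:5]1[CH2:1][CH:8]=[C:9](C(F)(F)F)[O:7][CH2:6]1`: C9 is a carbonyl carbon bearing the trifluoromethyl group, and its neighbour C8 carries one hydrogen and the terminal methylene C1; on the other partner, C5 bears the ethoxy group and one hydrogen, and C6 is a methylene end.

As drawn, from left to right, this step is a hetero-Diels-Alder reaction of a heterodiene with an alkene.

The heterodiene is `[CH2:1]=[CH:8][C:9](=[O:7])C(F)(F)F`: its four atoms run C1, C8, C9, O7, with a double bond at each end of the chain. The alkene is `[CH2:6]=[CH:5]OCC`, ethyl vinyl ether, with its double bond between C5 and C6.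

Two bonds form. The new bond C1-C5 links the methylene end of the heterodiene to the carbon that bears the ethoxy group, and the new bond O7-C6 links the carbonyl oxygen to the methylene end of the alkene. Four bonds change order: C1-C8 drops to a single bond, C8-C9 rises to a double bond, C9-O7 drops to a single bond, and C5-C6 drops to a single bond. The transition state is endo, and at that saddle point the reacting atoms form a ring of six atoms.

The product `CCO[C@H:5]1[CH2:1][CH:8]=[C:9](C(F)(F)F)[O:7][CH2:6]1` is a new six-membered ring with O7 as its one heteroatom. C9 now bears O7 and the trifluoromethyl group and shares the ring's one double bond with C8. C5 holds the ethoxy group and is drawn with a defined configuration, and C1 and C6 are ring methylenes, with C6 on oxygen.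

Barriers from the separated molecules, in electronic energy, in the gas phase, on geometries optimised at B3LYP-D3(BJ)/def2-SVP. +4.4 kcal/mol: by so much this step's barrier moves from B3LYP-D3(BJ)/def2-SVP, 18.2 kcal/mol, to B3LYP-D3(BJ)/def2-TZVP, 22.6 kcal/mol. The 153 steps of its class computed alike show +3.8 kcal/mol in the median for that change, eight of ten between +3.0 kcal/mol and +4.5 kcal/mol: this step lies inside that span. The barrier at B3LYP-D3(BJ)/def2-SVP with the class's median added came within 0.8 kcal/mol of the barrier at B3LYP-D3(BJ)/def2-TZVP in eight of ten or more of these steps: allow for as much on a next step of the class. Tried on this step: 22.0 kcal/mol expected, 22.6 kcal/mol found at B3LYP-D3(BJ)/def2-TZVP: off by 0.6 kcal/mol, inside the allowance.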